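Three bonds are at stake in `C1COC([N:3]=[C:2]=[N:6]C2OCCO2)O1.[O:5]=[CH:7][OH:8]>>C1COC([NH:3]/[C:2](=[N:6]/C2OCCO2)[O:5][CH:7]=[O:8])O1`: N3-H8 and C2-O5 form, and O8-H8 breaks. The step drawn here, read from left to right, is an addition of a carboxylic acid to a carbodiimide over a ring of six, giving the O-acylisourea. Each nitrogen of the carbodiimide carries a five-membered ring with two oxygen atoms. The central carbon C2 is drawn with double bonds to N3 and N6, and the acid brings O5, doubly bonded to C7, and O8, which holds H8. H8 passes from O8 to N3, and O5 attaches to C2. The drawing demands further changes in the same step: N3-C2 drops to a single bond, O5-C7 drops to a single bond, and C7-O8 rises to a double bond. In the product, O5 bridges C2 and C7, and N3 bears the former H8.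

How high is the saddle point that connects these two ends? Does its height stay the same from one kind of energy to the next?

What follows is electronic energy at ωB97M-V/def2-TZVP on geometries from B3LYP-D3(BJ)/def2-SVP in the gas phase, with each barrier counted from the separated molecules, wherever nothing else is named. For this saddle point, the bare electronic energy gives a barrier that comes to 9.4 kcal/mol above the separated molecules, in electronic energy at ωB97M-V/def2-TZVP//B3LYP-D3(BJ)/def2-SVP in the gas phase. With zero-point energy, the step shows a barrier that comes to 9.5 kcal/mol above the separated molecules, in electronic energy with zero-point energy at ωB97M-V/def2-TZVP//B3LYP-D3(BJ)/def2-SVP in the gas phase. Taken as a shift, going from electronic energy to electronic energy with zero-point energy at B3LYP-D3(BJ)/def2-SVP in the gas phase moves the barrier, counted from the separated molecules, by 0.1 kcal/mol: the two values count as about the same.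

Enthalpy comes next in the series, and here the step has a barrier that comes to 8.9 kcal/mol above the separated molecules, in enthalpy at ωB97M-V/def2-TZVP//B3LYP-D3(BJ)/def2-SVP in the gas phase. Seen as a shift, going from electronic energy to enthalpy at B3LYP-D3(BJ)/def2-SVP in the gas phase moves the barrier, counted from the separated molecules, by 0.5 kcal/mol: the two values count as about the same.

The free energy follows, first with the harmonic treatment, which gives a barrier that comes to 21.7 kcal/mol above the separated molecules, in free energy (harmonic, 1 atm) at ωB97M-V/def2-TZVP//B3LYP-D3(BJ)/def2-SVP in the gas phase. Expressed as a shift, going from electronic energy to free energy (harmonic, 1 atm) at B3LYP-D3(BJ)/def2-SVP in the gas phase raises the barrier, counted from the separated molecules, by 12.3 kcal/mol. The low modes can also be handled after Grimme, and that treatment gives a barrier that comes to 22.1 kcal/mol above the separated molecules, in free energy (low modes after Grimme, 1 atm) at ωB97M-V/def2-TZVP//B3LYP-D3(BJ)/def2-SVP in the gas phase. As a shift, going from electronic energy to free energy (low modes after Grimme, 1 atm) at B3LYP-D3(BJ)/def2-SVP in the gas phase raises the barrier, counted from the separated molecules, by 12.7 kcal/mol.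

The standard state names the pressure or concentration at which each species is taken to be present when a free energy is quoted, and for dissolved species that reference is a concentration. Referred to a molar concentration, the harmonic treatment gives a barrier that comes to 19.8 kcal/mol above the separated molecules, in free energy (harmonic, 1 M) at ωB97M-V/def2-TZVP//B3LYP-D3(BJ)/def2-SVP in the gas phase. The treatment after Grimme, with the same reference, gives a barrier that comes to 20.2 kcal/mol above the separated molecules, in free energy (low modes after Grimme, 1 M) at ωB97M-V/def2-TZVP//B3LYP-D3(BJ)/def2-SVP in the gas phase.

Where does the step lead? The step has a 0.0 kcal/mol reaction energy between the minima at the two ends of the path, in electronic energy at ωB97M-V/def2-TZVP//B3LYP-D3(BJ)/def2-SVP in the gas phase. The calculation also gives a 2.2 kcal/mol reaction energy between the minima at the two ends of the path, in electronic energy at B3LYP-D3(BJ)/def2-SVP in the gas phase.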